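`CC[C:1](CC(F)F)([CH2:7]C)[S@:5](C)=[O:8]`

Let us start with one molecule and three ways out of it. Here it is: `CC[C:1](CC)([CH2:10]C(F)F)[S@@:5](C)=[O:8]`. Look at the central carbon, C1. You will find four things on it: two ethyl groups, a difluoroethyl group and a methylsulfinyl group, whose sulfur is S5 and whose oxygen is O8. C1 carries no hydrogen of its own. Every path therefore has to reach for a hydrogen on a neighbouring carbon, and O8 is the atom that takes it. Count the changes on the drawings: in each path one bond forms and two break. Sulfur and oxygen stay joined throughout, and the fragment that comes away is `CSO`.

So what differs between the paths? Two things: which carbon gives up its hydrogen and, where that carbon is the same, which geometry the new double bond takes.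

Path 3 uses the methylene of the difluoroethyl group: `CC[C:1](CC)([CH2:10]C(F)F)[S@@:5](C)=[O:8]>>CC[C:1](CC)=[CH:10]C(F)F.C[S:5][OH:8]`. C10 sits between C1 and the difluoromethyl carbon. H10-O8 forms, H10-C10 breaks, C1-S5 breaks, C10-C1 rises to a double bond, and S5-O8 drops to a single bond. The alkene is `CCC(=CC(F)F)CC`.

Paths 1 and 2 use the methylene of an ethyl group, C7: `CC[C:1](CC(F)F)([CH2:7]C)[S@:5](C)=[O:8]>>CC/[C:1](CC(F)F)=[CH:7]/C.C[S:5][OH:8]` for path 1 and `CC[C:1](CC(F)F)([CH2:7]C)[S@:5](C)=[O:8]>>CC/[C:1](CC(F)F)=[CH:7]\C.C[S:5][OH:8]` for path 2. In each of them H7-O8 forms, H7-C7 breaks, C1-S5 breaks, C7-C1 rises to a double bond, and S5-O8 drops to a single bond. The bond lists of these two are identical. You tell them apart by the alkene alone: path 1 ends in `C/C=C(/CC)CC(F)F`, path 2 in `C/C=C(\CC)CC(F)F`, two geometric isomers about the new double bond. The sulfoxide drawn for these two paths, and at the very top, is the mirror image of the one drawn for path 3, but either enantiomer can take any of the three paths.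

That leaves you with three open questions. How far has each bond come at each transition state? How high is each barrier from the shared zero? And what sets the transition states apart?

We need a yardstick for the bonds: the bond orders are of Wiberg's kind, in the IAO basis and the charges are IAO charges, at B3LYP-D3(BJ)/def2-SVP.

Take path 3. H10-O8 has covered 50% of the way to its product bond order at the transition state of path 3, and H10-C10 has covered 52% of the way to its product bond order. And the carbon-sulfur bond? C1-S5 has covered 54% of the way to its product bond order.

Now turn to path 1. H7-O8 has covered 43% of the way to its product bond order at the transition state of path 1, and H7-C7 has covered 46% of the way to its product bond order. For the carbon-sulfur bond, C1-S5 has covered 57% of the way to its product bond order.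

Path 2 comes next. H7-O8 has covered 45% of the way to its product bond order at the transition state of path 2, and H7-C7 has covered 47% of the way to its product bond order. For the carbon-sulfur bond, C1-S5 has covered 57% of the way to its product bond order.

On to the energies, and one convention comes with them: unless something else is named, barriers are counted from the reactant at its lowest located minimum and given in electronic energy, in the gas phase, at ωB97M-V/def2-TZVP//B3LYP-D3(BJ)/def2-SVP.

How high are the three barriers? In rising order of the barrier in electronic energy above the reactant at its lowest located minimum at ωB97M-V/def2-TZVP//B3LYP-D3(BJ)/def2-SVP in the gas phase: path 3, 30.6 kcal/mol; path 1, 33.1 kcal/mol, and path 2, 33.3 kcal/mol, about the same.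

Now you can place the verdict of the calculation. Path 3 is favoured over path 1, of the paths computed: the barrier in electronic energy above the reactant at its lowest located minimum at ωB97M-V/def2-TZVP//B3LYP-D3(BJ)/def2-SVP in the gas phase of path 3 lies 2.5 kcal/mol below that of path 1. Set beside path 2, the barrier in electronic energy above the reactant at its lowest located minimum at ωB97M-V/def2-TZVP//B3LYP-D3(BJ)/def2-SVP in the gas phase of path 3 lies 2.7 kcal/mol below that of path 2.

What about the reaction energies? In rising order of the reaction energy in electronic energy between the separate, relaxed molecules of the two sides at ωB97M-V/def2-TZVP//B3LYP-D3(BJ)/def2-SVP in the gas phase: path 1, 14.0 kcal/mol, and path 2, 14.2 kcal/mol, about the same; path 3, 16.4 kcal/mol.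

Back to the transition states themselves. Where do they stand along the path? The transition state is central in all three paths.

What about the two bonds to the moving hydrogen in paths 1 and 2? H7-C7 and H7-O8 are about equally far along at the transition state of path 1, and at the transition state of path 2, H7-C7 and H7-O8 are about equally far along.

And all three drawn bonds of path 3? At the transition state of path 3, H10-O8, H10-C10 and C1-S5 are about equally far along.

What charge does the carbon giving up its hydrogen carry at the saddle point? Path 3 shows C10 with a charge of -0.33 e at the transition state of path 3. Path 1 shows C7 with a charge of -0.27 e at the transition state of path 1. Path 2 shows C7 with a charge of -0.27 e at the transition state of path 2.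

Finally, here is a second set of barriers for you to hold against the first. Path 3 has a 20.3 kcal/mol barrier in electronic energy above the reactant at its lowest located minimum at B3LYP-D3(BJ)/def2-SVP in the gas phase on path 3. Path 1 has a 21.7 kcal/mol barrier in electronic energy above the reactant at its lowest located minimum at B3LYP-D3(BJ)/def2-SVP in the gas phase on path 1. Path 2 has a 21.5 kcal/mol barrier in electronic energy above the reactant at its lowest located minimum at B3LYP-D3(BJ)/def2-SVP in the gas phase on path 2.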